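What does this step do to its atoms, `COC[N+:8](=[CH2:5])[B-:4](F)(F)[CH2:1]/[CH:3]=[CH:2]/C>>COC[N:8]([CH2:5][C@@H:2](C)[CH:3]=[CH2:1])[B:4](F)F`, and what margin should I keep on its barrier?

Look at what sits on the reacting atoms of the reactant. N8 carries a methoxymethyl group and a formal positive charge, and it is double-bonded to C5, a methylene carbon. B4 has a formal negative charge; it is bonded to N8, holds two fluorines and bears C1, another methylene carbon. C1 is joined to C3, and C3 is double-bonded to C2, which carries a methyl group and one hydrogen.

As drawn, from left to right, this step is a transfer of the allyl group from boron to the imine carbon within the adduct of an allylborane with an imine, over a ring of six, giving an aminoborane.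

The new bond is C2-C5, at the methyl-bearing end of the alkene. C1-B4 breaks. N8-C5 drops to a single bond. C2-C3 drops to a single bond, and C3-C1 rises to a double bond. As drawn, the product has neutral N8 and B4, with boron bearing its two fluorines. In `[CH2:1]=[CH:3][C@H:2](C)[CH2:5][N:8](COC)[B:4](F)F`, C1 and C3 make up a terminal vinyl group on C2, and C2 is a stereocentre bearing that vinyl group, the methyl group, one hydrogen and C5.

A barrier is counted from the reactant at its lowest located minimum; the geometries are those optimised in the gas phase, and a solvent model enters by single-point energies on them; all barriers rest on electronic energies from B3LYP-D3(BJ)/def2-SVP. For this step the calculation gives a barrier of 3.2 kcal/mol in the gas phase and of 4.1 kcal/mol in a conductor-like polarizable continuum model of toluene; that makes a shift of +0.9 kcal/mol. With 81 steps of this class counted, this change of medium moves the barrier by +1.2 kcal/mol in the median; +0.5 kcal/mol to +1.8 kcal/mol covers eight of ten steps; this step, itself counted, lies within that span. For a further step that belongs to this class, to get the barrier in the conductor-like model of toluene, add 1.2 kcal/mol to the one in the gas phase, plus or minus 0.7 kcal/mol (so far does the span reach from its median); the margin is as wide as the shift scatters in the class and says nothing of a model's accuracy; the margin of this class is larger than half of its median shift (0.7 kcal/mol against 1.2 kcal/mol): in eight of ten counted steps the barrier shifts the same way, by +0.5 kcal/mol at one end and +1.8 kcal/mol at the other. With this step's own numbers the rule reads 3.2 kcal/mol plus 1.2 kcal/mol, or 4.4 kcal/mol, beside 4.1 kcal/mol computed in the conductor-like model of toluene; the gap, 0.3 kcal/mol, lies inside the margin; with nothing added the gap would be 0.9 kcal/mol.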